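`CC(C)(C)[C@@:7]1(C)[CH:6]=[CH:1][CH2:4][S:5]1(=O)=O`

The reactant is a five-membered ring with one sulfur atom and one carbon-carbon double bond. S5 carries two oxygens and is bonded to C7 and C4. C7 bears a methyl group and a tert-butyl group, C4 is a methylene carbon, and C6 and C1 between them share the double bond. The step is drawn as `CC(C)(C)[C@@:7]1(C)[CH:6]=[CH:1][CH2:4][S:5]1(=O)=O>>CC(C)(C)/[C:7](C)=[CH:6]/[CH:1]=[CH2:4].O=[S:5]=O`. The step drawn here, read from left to right, is a cheletropic loss of sulfur dioxide from a 3-sulfolene to a diene.

Both carbon-sulfur bonds go: C7-S5 breaks and C4-S5 breaks, which releases sulfur dioxide. In the carbon chain left behind, C7-C6 rises to a double bond, C1-C4 rises to a double bond, and C6-C1 drops to a single bond. The methyl and tert-butyl groups stay on C7, now an end of the diene.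

How high is the saddle point of this step? From which point on the path is that height counted, and what happens to the number when the same geometries are taken to other levels? Barriers are counted from the reactant at its lowest located minimum; unless something else is named they are given in electronic energy, in the gas phase, at ωB97M-V/def2-TZVP//B3LYP-D3(BJ)/def2-SVP. For the loss of sulfur dioxide, the calculation gives a barrier in electronic energy above the reactant at its lowest located minimum at ωB97M-V/def2-TZVP//B3LYP-D3(BJ)/def2-SVP in the gas phase that comes to 33.1 kcal/mol.

The minimum at the reactant end of the path is a starting point of its own. From there, the saddle point has a barrier in electronic energy above the minimum at the reactant end of the path at ωB97M-V/def2-TZVP//B3LYP-D3(BJ)/def2-SVP in the gas phase that comes to 33.1 kcal/mol.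

Now the geometries stay and the method of the energy changes. Over these same structures, the barrier in electronic energy above the reactant at its lowest located minimum in the gas phase, always with the saddle point and the minima on both sides as optimised at B3LYP-D3(BJ)/def2-SVP, comes to 19.7 kcal/mol at B3LYP-D3(BJ)/def2-SVP, 19.9 kcal/mol at B3LYP/6-31G(d), 29.9 kcal/mol at M06-2X/6-31G(d), 27.3 kcal/mol at PBE0-D3(BJ)/def2-SVP and 33.1 kcal/mol at ωB97M-V/def2-TZVP. Each comparison that comes next starts from the level of the geometries. For the first method, in electronic energy in the gas phase, the change from B3LYP-D3(BJ)/def2-SVP to B3LYP/6-31G(d)//B3LYP-D3(BJ)/def2-SVP moves the barrier, counted from the reactant at its lowest located minimum, by 0.2 kcal/mol, which counts as about the same. For the second, in electronic energy in the gas phase, the change from B3LYP-D3(BJ)/def2-SVP to M06-2X/6-31G(d)//B3LYP-D3(BJ)/def2-SVP raises the barrier, counted from the reactant at its lowest located minimum, by 10.2 kcal/mol. For the third, in electronic energy in the gas phase, the change from B3LYP-D3(BJ)/def2-SVP to PBE0-D3(BJ)/def2-SVP//B3LYP-D3(BJ)/def2-SVP raises the barrier, counted from the reactant at its lowest located minimum, by 7.6 kcal/mol.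

Where does the step lead? The step has a reaction energy of 10.9 kcal/mol in electronic energy between the minima at the two ends of the path at ωB97M-V/def2-TZVP//B3LYP-D3(BJ)/def2-SVP in the gas phase. The same path has a reaction energy of -1.0 kcal/mol in electronic energy between the minima at the two ends of the path at B3LYP-D3(BJ)/def2-SVP in the gas phase.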